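`C[Si](C)(C)[C:3]([CH:5]=[CH2:4])=[CH2:6].N#C[C:1]#[C:7]C#N`

How high is the barrier of this reaction, and what margin do I keep for a further reaction of its class?

The bonds change in a ring of six reacting atoms at the saddle point: C4, C5, C3, C6, C7 and C1. The reaction as drawn is `C[Si](C)(C)[C:3]([CH:5]=[CH2:4])=[CH2:6].N#C[C:1]#[C:7]C#N>>C[Si](C)(C)[C:3]1=[CH:5][CH2:4][C:1](C#N)=[C:7](C#N)[CH2:6]1`. The step drawn here, read from left to right, is a Diels-Alder reaction with an alkyne as the dienophile.

Take the left-hand side one molecule at a time. The diene `[CH2:4]=[CH:5][C:3](=[CH2:6])[Si](C)(C)C` is a chain of four carbon atoms, running C4, C5, C3, C6. C4 and C6 are its two methylene ends, each with two hydrogens. C5 bears one hydrogen, and C3 bears the trimethylsilyl group. The double bonds are C4-C5 and C3-C6, and the bond between them, C5-C3, is single. The two ends of the diene therefore differ in their neighbours: C4 is joined to the carbon with the hydrogen, C6 to the carbon with the silyl group.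

The alkyne `N#C[C:1]#[C:7]C#N` has its triple bond between C1 and C7, and each of these two atoms bears one cyano group. Its two ends carry the same group, and swapping the labels C1 and C7 gives the same drawing.

Two new bonds form: C4-C1 closes at one end of the diene, and C6-C7 closes at the other. C5-C3 rises to a double bond. C4-C5 drops to a single bond, and C3-C6 drops to a single bond. The triple bond C1-C7 becomes a double bond.

The product `C[Si](C)(C)[C:3]1=[CH:5][CH2:4][C:1](C#N)=[C:7](C#N)[CH2:6]1` has a new six-membered ring of carbon atoms, with its two double bonds at C5-C3 and C1-C7. C4 and C6 are now the ring's two methylene groups.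

B3LYP-D3(BJ)/def2-SVP for energies, geometries and harmonic frequencies alike, ideal gases at 298.15 K and 1 atm each; in this class two molecules meet at the saddle point, and barriers count from the separated molecules. The Gibbs free energy of activation is the electronic barrier plus the changes in zero-point energy and thermal enthalpy, plus the entropy term, which is minus the temperature times the change in entropy. 8.5 kcal/mol in electronic energy, 19.7 kcal/mol in free energy: a correction of +11.2 kcal/mol. The entropy term alone comes to +10.9 kcal/mol: at the saddle point two molecules move as one unit, and free motion has turned into vibration. 78 reactions counted for the class: a median correction of +12.2 kcal/mol, four in five between +11.3 kcal/mol and +12.6 kcal/mol; here it lies under that range. A margin of 0.9 kcal/mol around the electronic barrier plus 12.2 kcal/mol took in at least four in five of these reactions: keep it for a further reaction. 8.5 kcal/mol plus 12.2 kcal/mol makes 20.7 kcal/mol; computed: 19.7 kcal/mol; the gap, 1.0 kcal/mol, lies outside the margin.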